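`[NH2+]=[C-:8][NH2:10].O[NH:9][CH2:5][CH:6]=[O:1]`

C5-C8 has to form, as do C6-N9 and O1-H10. C5-N9 and N10-H10 have to break, C8-N10 rises to a double bond, and C6-O1 drops to a single bond, as does the bond from C8 to its other nitrogen. Now put those changes on the drawn structures. In `[NH2:10][C-:8]=[NH2+]` the carbon C8 carries two nitrogens, and one of them, N10, holds the hydrogen H10. In `[O:1]=[CH:6][CH2:5][NH:9]O` the nitrogen N9, which bears a hydroxyl group, is bonded to the methylene carbon C5, and C5 is bonded to the aldehyde carbon C6 with its oxygen O1. So N9 leaves C5 for the neighbouring carbon C6, C8 takes its place on C5, and H10 passes from N10 to O1. In the product `[H]/[N:10]=[C:8](\N)[CH2:5][CH:6]([OH:1])[NH:9]O`, C6 carries both N9 and the new hydroxyl group.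

The saddle point of this step and the minima on both sides were optimised at B3LYP-D3(BJ)/def2-SVP. The two other levels, M06-2X/def2-TZVP and ωB97M-V/def2-TZVP, are single points on those geometries. Before I quote a barrier for this step, I want to know which level it belongs to. How high is the barrier? How far does that number differ from one level to the next?

Energies are given in electronic energy at B3LYP-D3(BJ)/def2-SVP in the gas phase, unless something else is named, and a barrier is counted from the separated molecules. Start with the change of level. Going from B3LYP-D3(BJ)/def2-SVP to M06-2X/def2-TZVP//B3LYP-D3(BJ)/def2-SVP, in electronic energy in the gas phase, raises the barrier, counted from the separated molecules, by 9.1 kcal/mol. For the other single-point level, going from B3LYP-D3(BJ)/def2-SVP to ωB97M-V/def2-TZVP//B3LYP-D3(BJ)/def2-SVP, in electronic energy in the gas phase, raises the barrier, counted from the separated molecules, by 10.0 kcal/mol.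

As for the height of the climb in this step, the barrier in electronic energy above the separated molecules in the gas phase, always with the saddle point and the minima on both sides as optimised at B3LYP-D3(BJ)/def2-SVP, comes to 37.0 kcal/mol at B3LYP-D3(BJ)/def2-SVP, 46.1 kcal/mol at M06-2X/def2-TZVP and 47.0 kcal/mol at ωB97M-V/def2-TZVP.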